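The forecaster thought at once of two double bonds that would have to add to each other head to tail. Both reactants are the same molecule, `NC(N)=NO`; written with labels they are `N[C:7](N)=[N:5]O` and `N[C:6](N)=[N:2]O`. Each reacting carbon carries two amino groups, and each reacting nitrogen carries a hydroxyl group. The product `N[C:7]1(N)[N:5](O)[C:6](N)(N)[N:2]1O` holds a ring of two carbons and two nitrogens. Between reactants and product the bond C6-N5 forms and the bond N2-C7 forms. As drawn, C6-N2 drops to a single bond and C7-N5 drops to a single bond.

The forecaster reasoned that a closure of two double bonds into so small a ring should be electronically disfavoured, so that the barrier should be high. It reasoned that the polar character of the partners would relieve this only in part. The forecaster argued that the two amino groups would leave each carbon positive and each imine nitrogen negative. It expected this polarisation to let the two new bonds differ in length at the transition state. The forecaster pictured C6-N5 as the shorter contact and expected N2-C7 to be the longer one. The forecaster thought that the product would lose the delocalisation of both diamino carbons once they become tetrahedral. It judged that the product should therefore not be strongly stabilised against the reactants. The forecaster concluded that the transition state should stand in the middle of the change.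

The RGD1 data set reports no path followed from this saddle point at a DFT level; it assigned the saddle point to this reaction with a trained classifier. The saddle point and the energies are the set's: electronic energies at B3LYP-D3/TZVP in the gas phase, each side as the set optimised it, each molecule on its own. Ours, at B3LYP-D3(BJ)/def2-SVP on the set's geometries, are the bond orders (Wiberg, IAO basis) and the IAO charges.

At the saddle point the reacting atoms form a ring of four atoms. The optimised structure has C6-N5 measuring 1.76 Å at the transition state. For this contact, the forecast of 1.85 Å for C6-N5 is 0.09 Å longer than the calculated value and counts as a hit. The opposite side of the ring shows N2-C7 measuring 2.18 Å. Here the forecast of 2.15 Å for N2-C7 is 0.03 Å shorter than the calculated value and counts as a hit.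

The bond orders describe the same picture in another measure. The two new contacts carry a bond order of 0.58 for C6-N5 and a bond order of 0.25 for N2-C7. The two former double bonds show a bond order of 1.12 for C6-N2 and a bond order of 1.10 for C7-N5. Counted as shares of each bond's change, C6-N5 stands at 63% of its change in bond order, and N2-C7 stands at 28% of its change in bond order. C6-N5 is further along than N2-C7 at the transition state. The unevenness is expressed by a synchronicity of 0.62 at the transition state. Over both contacts, the two forming bonds have made 46% of their change in bond order on average at the transition state. On the position of the saddle point: the blind forecast that the transition state would be central holds: this is a central transition state.

The energies come next. The calculation finds a 25.1 kcal/mol reaction energy. For the way back it gives a reverse barrier of 26.0 kcal/mol above the product. The forward direction has a barrier above the separate reactants that comes to 51.1 kcal/mol. The blind forecast of 40.0 kcal/mol for the barrier lies 11.1 kcal/mol under the calculated value.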